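How high is the climb that closes a five-membered ring from these two molecules?

The step as drawn is `C[N-:4][N+:1]#[C:9]C(F)(F)F.COC[C:7]#[N:2]>>COC[c:7]1[n:4](C)[n:1][c:9](C(F)(F)F)[n:2]1`. As drawn, from left to right, this step is a 1,3-dipolar cycloaddition of a nitrile imine to a nitrile. Partner A is `C[N-:4][N+:1]#[C:9]C(F)(F)F`, which bears N1, N4 and C9, and partner B is `COC[C:7]#[N:2]`, which bears N2 and C7.

Start with what the drawing tells you. In partner A, N4 carries a methyl group and the formal negative charge, N1 carries the formal positive charge, and C9 carries the trifluoromethyl group and is triple-bonded to N1. In partner B, C7 carries the methoxymethyl group and is triple-bonded to N2. Two bonds form, C9-N2 and N4-C7. Each one joins an end of partner A to an end of partner B, and the product is a five-membered ring.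

How close have the reacting ends come at the top of the path? The saddle point has lengths of 2.15 Å for C9-N2 and 2.32 Å for N4-C7 at the transition state, and it has a single imaginary frequency of 293i cm-1. The finished ring has C9-N2 measuring 1.36 Å at the product end of the path and N4-C7 measuring 1.36 Å.

By bond order is meant the Wiberg bond order in the IAO basis, by charge the IAO charge, at B3LYP-D3(BJ)/def2-SVP. How far has each new bond come? C9-N2 has covered 19% of the way to its product bond order at the transition state, and N4-C7 has covered 14% of the way to its product bond order. On average the two forming bonds stand at 16% of their change in bond order, with a synchronicity of 0.85 at the transition state. The transition state is early, and the path runs in one stage.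

What about the bonds already present in the partners? The saddle point has C9-N1 with a bond order of 1.96 at the transition state, N1-N4 with a bond order of 1.53 and N2-C7 with a bond order of 2.66.

Does either partner hand electrons to the other on the way up? The calculation finds a net charge of 0.01 e on partner A at the transition state and a net charge of -0.01 e on partner B at the transition state.

Now for the height of the climb. What follows is electronic energy at ωB97M-V/def2-TZVP on geometries from B3LYP-D3(BJ)/def2-SVP in the gas phase wherever nothing else is named, with each barrier counted from the complex of the two partners. The two partners, once in their complex, face a 13.0 kcal/mol barrier in electronic energy above the complex of the two partners at ωB97M-V/def2-TZVP//B3LYP-D3(BJ)/def2-SVP in the gas phase.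

Anyone planning this reaction has to pick a solvent, and what does that choice do to the climb? Going from the gas phase to the SMD (solvation model based on density) continuum model of acetonitrile at B3LYP-D3(BJ)/def2-SVP, in electronic energy, raises the barrier, counted from the complex of the two partners, by 2.1 kcal/mol. Going from the gas phase to the SMD (solvation model based on density) continuum model of toluene at B3LYP-D3(BJ)/def2-SVP, in electronic energy, moves the barrier, counted from the complex of the two partners, by 0.8 kcal/mol, which counts as about the same.

And where does the step end? The path closes with a reaction energy in electronic energy between the minima at the two ends of the path at ωB97M-V/def2-TZVP//B3LYP-D3(BJ)/def2-SVP in the gas phase that comes to -85.9 kcal/mol.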